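At the reactant end of the path, before any bond has started to change, the molecule is a five-membered carbon ring with two carbon-carbon double bonds, one saturated ring carbon, a silyl group and a methoxymethyl group. The step as drawn is `COC[C:2]1=[CH:1][C@@H:6]([SiH3:4])[CH:5]=[CH:9]1>>COC[C:2]1=[CH:9][C@H:5]([SiH3:4])[CH:6]=[CH:1]1`. As drawn, from left to right, this step is a [1,5]-sigmatropic shift of a silyl group around a cyclopentadiene ring.

Read along the labels of the reactant, the ring runs C2, C1, C6, C5, C9 and closes back on C2. The double bonds are C2-C1 and C5-C9, while C6-C1 and C9-C2 are single bonds. C6 is the saturated carbon: it carries the silyl group through Si4, and it also carries one hydrogen. C5 is its direct neighbour in the ring, an alkene carbon with one hydrogen. C1 and C9 are alkene carbons with one hydrogen each. C2 is the one alkene carbon without a hydrogen, and it carries the methoxymethyl group, attached through its methylene carbon. That group therefore stands next to C1 and C9, and C2 is bonded to neither C5 nor C6.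

In this step the silyl group moves between the two neighbouring ring carbons. The Si4-C6 bond breaks and the Si4-C5 bond forms, and silicon keeps its three hydrogens throughout. The double bonds of the ring shift in the same step: C5-C9 drops to a single bond, C9-C2 rises to a double bond, C2-C1 drops to a single bond, and C6-C1 rises to a double bond. In the product C5 is the saturated carbon, bearing Si4 and its one hydrogen, and C6 has become an alkene carbon that keeps its hydrogen. The methoxymethyl group stays on C2, which is now double-bonded to C9, where in the reactant it was double-bonded to C1. The ring remains five-membered. Written without labels, the two structures have the same connectivity and carry opposite stereo marks at the silyl-bearing carbon, so as drawn they are mirror images.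

Counted from the minimum at the reactant end of the path, the energies are electronic, at B3LYP-D3(BJ)/def2-SVP in the gas phase; how far a bond has come is measured by the share made of its change in Wiberg bond order from end to end of the path. This step's barrier is 14.7 kcal/mol and its reaction energy -0.7 kcal/mol. At the saddle point Si4-C5 measures 2.16 Å (bond order 0.43) and Si4-C6 measures 2.15 Å (bond order 0.43). There the two forming and breaking bonds have come 50% of their way on the mean; in its class, 152 steps computed alike, the median is 51% and eight of ten lie between 49% and 54%: this step lies at the lower edge of that span, within a point of its end. Up to a reaction energy of +1.4 kcal/mol, their median, these steps make up the half with the lower reaction energies, with saddle points at a median of 50%; the other half at 52%: in this class the bonds have come less far at the saddle points of the steps with the lower reaction energies; this step is of the half with the lower reaction energies. Its class beside two others computed alike, in the order of their median reaction energies; each gives that median and the median of how far the bonds have come at the saddle points: 78 steps of the kind a Diels-Alder reaction with an alkyne as the dienophile: -54.9 kcal/mol, 29%; 120 steps of the kind a propargyl Claisen-type [3,3]-sigmatropic rearrangement to an allene: -24.9 kcal/mol, 38%; this step's own class, 152 steps: +1.4 kcal/mol, 51%. A next step of this step's class has 3 points to allow for around the class's median: eight of ten or more of its steps keep within that; less far the lower that next step's reaction energy.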